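The case sets `C[CH:7]1[O:5]N[C:14](=O)[CH:2]1N>>C/[CH:7]=[CH:2]/N.O=[C:14]1N[O:5]1` beside `C[O:8][C:13](=[O:11])[CH2:3][NH:4][CH3:6]>>[NH:4]([CH2-:6])[CH2+:3].[O+:11]#[C-:13].C[OH:8]`. How far apart do the barriers of the heterocycle's splitting and of the amino ester's fragmentation lie in electronic energy, and how far apart in free energy?

The first reaction starts from `C[CH:7]1[O:5]N[C:14](=O)[CH:2]1N`, a saturated ring of five atoms. Going round it, one meets C7, O5, an unlabelled nitrogen that carries one hydrogen, the carbonyl carbon C14 and C2. C7 bears a methyl group and one hydrogen; C2 bears a primary amino group and one hydrogen; C14 bears the exocyclic carbonyl oxygen. The ring holds an oxygen-nitrogen bond next to the carbonyl group. Four bonds change. C14-O5 forms. C2-C14 breaks and C7-O5 breaks. C7-C2 rises to a double bond. The atoms involved, C14, O5, C7 and C2, form a ring of four at the saddle point. What results is a pair of molecules. `C/[CH:7]=[CH:2]/N` is an open chain in which the methyl group and the amino group stand at opposite ends of the double bond, drawn trans. `O=[C:14]1N[O:5]1` is a ring of three atoms, C14, the nitrogen and O5, that keeps the carbonyl oxygen on C14. The oxygen-nitrogen bond and the bond from nitrogen to C14 are drawn alike on both sides of the arrow. Every hydrogen stays on the atom that held it in the reactant. Counted off the drawing, the reactant has eight bonds to hydrogen: three in the methyl group, one each on C7, C2 and the ring nitrogen, two in the amino group.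

The second reaction starts from `C[O:8][C:13](=[O:11])[CH2:3][NH:4][CH3:6]`, an open chain with a secondary amine at one end and a methyl ester at the other. N4 carries one hydrogen, the methyl carbon C6 and the methylene carbon C3. C3 is joined to the ester carbon C13, which bears the carbonyl oxygen O11 and the methoxy oxygen O8. H6 is one of the three hydrogens on C6. O8-H6 forms. C6-H6 breaks, C13-O8 breaks and C3-C13 breaks. Six of the seven named atoms, H6, C6, N4, C3, C13 and O8, form a ring at the saddle point, and O11 lies outside it. Three molecules are drawn on the product side. `C[OH:8]` is methanol, made of the methoxy group and H6. `[O+:11]#[C-:13]` is carbon monoxide, in which C13 keeps O11 alone. `[NH:4]([CH2-:6])[CH2+:3]` is what remains of the amine: N4 with its hydrogen between two methylene ends, C3 drawn with a positive and C6 with a negative formal charge. By the drawing the reactant has nine bonds to hydrogen: three on C6, one on N4, two on C3, three in the methoxy group.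

Both reactants are built of carbon, hydrogen, nitrogen and oxygen, both hold a carbonyl carbon that parts from a neighbouring carbon, and in both that carbon leaves in an oxygen-bearing fragment. In much else the drawings part. One reactant is cyclic, the other a chain. One gives two products drawn free of formal charges, the other gives three, two of them drawn with formal charges. The heterocycle has an oxygen-nitrogen bond, which the amino ester lacks. A ring of three atoms appears among the products of the heterocycle; the products of the amino ester are all acyclic. What the drawings settle is connectivity, and the rest is taken up by the calculation. Read off the drawings, one or more of the bonds that form or break in the second reaction end at a hydrogen atom, in the first reaction none does; both start from one molecule and end as more than one.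

Each barrier is counted from the minimum at the reactant end of the path; all stand at ωB97M-V/def2-TZVP on geometries from B3LYP-D3(BJ)/def2-SVP in the gas phase. A frequency calculation at B3LYP-D3(BJ)/def2-SVP gives the zero-point and thermal terms; the temperature is 298.15 K. From electronic energy to free energy, the first reaction's barrier in kcal/mol reads 82.4 (electronic energy), 79.1 (zero-point energy added), 79.3 (enthalpy), 78.9 (free energy, harmonic, 1 atm), 78.9 (free energy, low modes after Grimme, 1 M). For the second reaction, in kcal/mol: 87.2 in electronic energy, 80.5 with zero-point energy, 81.2 as an enthalpy, 79.6 as a free energy (harmonic, 1 atm), 79.8 as a free energy (low modes after Grimme, 1 M). From 1 atm to 1 M neither free-energy barrier moves: in each reaction one species becomes one saddle point. The low modes' treatment after Grimme moves the first reaction's barrier by 0.0 and the second's by +0.2 kcal/mol in the last step, apart from the standard state.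

For the two reactants, zero-point energy shifts the second reaction's barrier by -6.7 and the first reaction's by -3.3 kcal/mol; 3.4 kcal/mol lies between the two steps, and the lower one is the second reaction's. Against the bonds to hydrogen counted off the drawings, above 2,500 cm-1 the first reaction has eight modes in the reactant and eight at the saddle point, the second nine and eight; in both the first count equals the number of bonds to hydrogen atoms. C6-H6 is the bond to hydrogen that breaks in the second reaction, and the modes above 2,500 cm-1 move the first reaction's barrier by +0.1 and the second's by -4.2 kcal/mol: the second reaction's part is the lower by 4.3 kcal/mol; all other modes together move the first's by -3.4 and the second's by -2.5 kcal/mol. In the calculation, the zero-point step is the lower where a hydrogen is among the atoms whose bonds form or break, as in 78 of 100 pairs of this kind. The modes above 2,500 cm-1 are the stretches of the bonds to hydrogen; in the second reaction the hydrogen whose bond breaks has no such stretch at the saddle point, and that stretch's zero-point energy comes off the barrier. Placed beside other computed reactions, among the 2,894 reactions from one molecule with no hydrogen among the atoms whose bonds form or break, whose changing bonds close a ring of four, the zero-point step has a median of -1.9 and its first and last tenth at -3.3 and -0.8 kcal/mol: the first reaction's, -3.3 kcal/mol, lies just at the first of these two tenths. For the hydrogen that goes from C6 to O8, among the 345 reactions from one molecule, where a hydrogen goes from carbon to oxygen, the zero-point step has a median of -4.1 and its first and last tenth at -5.2 and -2.9 kcal/mol: the second reaction's, -6.7 kcal/mol, lies below the first. Returning to the heterocycle and the amino ester side by side, in electronic energy the second reaction's barrier is the higher by 4.8 kcal/mol; in free energy (low modes after Grimme, 1 M) the two lie within 1.0 kcal/mol of each other: the gap has closed to within that mark.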